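I write the step down: `C/[N:4]=[N+:9](\C)[N-:6]C(=O)C(F)(F)F.N#CC[CH:1]=[CH2:7]>>C[N:4]1[N:9](C)[N:6](C(=O)C(F)(F)F)[C@H:1](CC#N)[CH2:7]1`.

Two bonds have to be made, N4-C7 and N6-C1. N4-N9 drops to a single bond. C7-C1 drops to a single bond. I look at who carries what. N4 bears a methyl group and is drawn double-bonded to N9. N9 bears the other methyl group and the formal plus charge. N6 bears the formal minus charge and the trifluoroacetyl group. On the alkene, C1 bears the cyanomethyl group and C7 is the bare methylene end. So N4 goes to the methylene end and N6 goes to the substituted carbon. The product `CN1C[C@@H](CC#N)N(C(=O)C(F)(F)F)N1C` holds a ring of five atoms, three nitrogens and two carbons, and the formal charges are gone.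

The step drawn here, read from left to right, is a 1,3-dipolar cycloaddition of an azimine to an alkene.

The transition state here is the exo one. I take its structure, and the minima on both sides, as optimised at B3LYP-D3(BJ)/def2-SVP in the gas phase. Every other level below is a single point on those same structures. Nothing gets reoptimised.

Two questions are open. How high is the barrier? And how far does that number differ from level to level?

I fix my convention now: unless something else is named, an energy here is an electronic energy at B3LYP-D3(BJ)/def2-SVP in the gas phase, and a barrier is counted from the separated molecules. For the climb to the saddle point, the calculation gives a barrier in electronic energy above the separated molecules at B3LYP-D3(BJ)/def2-SVP in the gas phase that comes to 4.1 kcal/mol. The step from end to end carries a reaction energy of -47.3 kcal/mol in electronic energy between the separate, relaxed molecules of the two sides at B3LYP-D3(BJ)/def2-SVP in the gas phase.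

I stay with the same basis set and turn to B3LYP/def2-SVP. What does the barrier come to there? This single point yields a barrier in electronic energy above the separated molecules at B3LYP/def2-SVP//B3LYP-D3(BJ)/def2-SVP in the gas phase that comes to 13.0 kcal/mol. And the reaction energy? The two ends of the step stand at a reaction energy of -37.6 kcal/mol in electronic energy between the separate, relaxed molecules of the two sides at B3LYP/def2-SVP//B3LYP-D3(BJ)/def2-SVP in the gas phase. How large is the shift? Going from B3LYP-D3(BJ)/def2-SVP to B3LYP/def2-SVP//B3LYP-D3(BJ)/def2-SVP, in electronic energy in the gas phase, raises the barrier, counted from the separated molecules, by 9.0 kcal/mol.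

Next I swap the basis set and take B3LYP/6-31G(d). Same two questions, same structures. For the climb, this single point has a barrier in electronic energy above the separated molecules at B3LYP/6-31G(d)//B3LYP-D3(BJ)/def2-SVP in the gas phase that comes to 12.5 kcal/mol. For the step from end to end, it has a reaction energy of -36.9 kcal/mol in electronic energy between the separate, relaxed molecules of the two sides at B3LYP/6-31G(d)//B3LYP-D3(BJ)/def2-SVP in the gas phase. And the shift this time? Going from B3LYP-D3(BJ)/def2-SVP to B3LYP/6-31G(d)//B3LYP-D3(BJ)/def2-SVP, in electronic energy in the gas phase, raises the barrier, counted from the separated molecules, by 8.4 kcal/mol. Outside that comparison, ωB97M-V/def2-TZVP, which benchmarks usually find more accurate, gives this step a barrier of 12.7 kcal/mol on the same geometries. ωB97M-V/def2-TZVP also gives this step a reaction energy of -47.1 kcal/mol, though there it is not clearly the better level.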